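Notes to self: which way round a nitrile oxide adds to an unsymmetrical alkene.

Start with the drawing. The nitrile oxide `CC[C:1]#[N+:5][O-:4]` is a short chain: an ethyl group on C1, a triple bond from C1 to N5, and O4 on N5, with a formal positive charge on N5 and a formal negative charge on O4. The alkene `CC/[CH:6]=[CH:9]/C` has one hydrogen on each of its two double-bond carbons. C6 also carries an ethyl group and C9 a methyl group, drawn trans across the double bond. The two alkene ends differ by one methylene group in their substituents, and that is the whole difference.

C1 and O4 are the two ends that take up the alkene, and there are two ways to line them up. Path 1 is `CC[C:1]#[N+:5][O-:4].CC/[CH:6]=[CH:9]/C>>CC[C:1]1=[N:5][O:4][C@@H:6](CC)[C@@H:9]1C`: C1-C9 forms and O4-C6 forms. Path 2 is `CC[C:1]#[N+:5][O-:4].CC/[CH:6]=[CH:9]/C>>CC[C:1]1=[N:5][O:4][C@H:9](C)[C@H:6]1CC`: C1-C6 forms and O4-C9 forms. Each path makes one new carbon-carbon bond and one new carbon-oxygen bond; the fork lies in which alkene carbon goes with which end. In both drawn products C6-C9 drops to a single bond, C1 and N5 are left joined by a double bond, and a five-membered ring closes through C1, N5, O4, C6 and C9. Path 1 puts the methyl-bearing carbon next to C1 and the ethyl-bearing carbon next to O4. Path 2 has the reverse.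

What would one expect from the structures alone? The forecaster thought that methyl and ethyl would leave the two alkene carbons electronically almost alike. It reasoned that the choice would then rest on the room around the forming bonds. The forecaster judged that C1 would be the tighter end of the forming ring because of its own ethyl group. It argued that the smaller methyl group should therefore go on the carbon meeting C1, with the ethyl group on the carbon meeting O4. The forecaster expected that this arrangement would give path 1 the lower barrier.

Unless something else is named, barriers are counted from the separated molecules and given in electronic energy, in the gas phase, at ωB97M-V/def2-TZVP//B3LYP-D3(BJ)/def2-SVP. The blind forecast that path 1 would have the lower barrier does not hold: the barrier in electronic energy above the separated molecules at ωB97M-V/def2-TZVP//B3LYP-D3(BJ)/def2-SVP in the gas phase on path 2, 14.5 kcal/mol, and that on path 1, 15.0 kcal/mol, are about the same.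

Put as one gap, the barrier in electronic energy above the separated molecules at ωB97M-V/def2-TZVP//B3LYP-D3(BJ)/def2-SVP in the gas phase of path 1 and that of path 2 lie 0.5 kcal/mol apart, which counts as about the same. Path 2 and path 1 lie too close to name a winner.

So what do the two saddle points look like? In each, the reacting atoms C1, N5, O4, C6 and C9 form a ring of five atoms. The bond orders are of Wiberg's kind, in the IAO basis and the charges are IAO charges, at B3LYP-D3(BJ)/def2-SVP. On position along the path, the transition state is early in both paths. Compared on how the new bonds are coming along, the two paths are about the same in the mean share of their change in bond order that the two forming bonds have made, the charge on C1, the charge on O4 and the synchronicity, all at the transition state.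

What differs is the role of each alkene carbon, and the charges are worth reading by role: the carbon meeting C1, then the carbon meeting O4. In path 1, C9 meets C1 and C6 meets O4. The optimised structure there has a charge of -0.15 e on C9 at the transition state of path 1 and a charge of -0.09 e on C6. Path 2 swaps the roles: C6 meets C1 and C9 meets O4. Its saddle point has a charge of -0.16 e on C6 at the transition state of path 2 and a charge of -0.09 e on C9.

Now the products, the same ring with methyl and ethyl on swapped carbons. The reaction energy in electronic energy between the separate, relaxed molecules of the two sides at ωB97M-V/def2-TZVP//B3LYP-D3(BJ)/def2-SVP in the gas phase on path 2, -50.4 kcal/mol, and that on path 1, -50.2 kcal/mol, are about the same.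

Final pair for these notes, the barriers at the geometry's own level: the barrier in electronic energy above the separated molecules at B3LYP-D3(BJ)/def2-SVP in the gas phase on path 2, 10.0 kcal/mol, and that on path 1, 10.4 kcal/mol, are about the same.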